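The forecaster had the drawn structures, the list of bonds that change and the setting of the question, and it had no calculated number of any kind. The reaction in front of it was this: `C1CC(c2ccccc2[C@H]1[N:4](C)[C@@H]1c2c(cccc2)CCC1)=O.C[CH2:2][Br:1]>>C[N@@+:4]([C@H]1CCCc2ccccc21)([C@H]1CCC(=O)c2ccccc21)[CH2:2]C.[Br-:1]`. The drawing shows a halide displacement at carbon by a tertiary amine.

On the drawing, N4 carries a methyl group and two ring carbons, and each of those ring carbons is attached directly to a benzene ring. One of the two ring systems also holds a ketone. C2 is the methylene carbon of the bromoethane, bearing a methyl group and Br1. N4-C2 forms, C2-Br1 breaks, and two neutral molecules give an ammonium cation and a bromide anion.

The forecaster reasoned that only the attraction between the two developing ions would stabilise this charge separation. It expected the carbon-bromine bond to be strongly stretched at the transition state, because substantial loss of bromide should be needed before that attraction paid back. The forecaster thought the new nitrogen-carbon bond would be fairly short. It expected that bond to be slightly longer than with an unhindered amine.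

For the barrier, the forecaster pictured both ring groups on N4 bending back as the nitrogen pyramid tightened around the incoming carbon. It reasoned that the methyl group on C2 would press against those rings too. The forecaster judged that this cost should push the electronic barrier up. It also reasoned that bringing two molecules together would cost a further amount of free energy. The forecaster concluded that the free energy barrier should come from these two contributions.

The origin of both geometries and energies is OrbMol v2, which is a neural network potential. The scale is gas-phase free energy (Grimme's treatment of low modes, 298 K, 1 atm), from the separate molecules, save where noted. For this step the calculation arrives at a barrier that comes to 49.8 kcal/mol. The blind guess of 37.0 kcal/mol for the barrier was 12.8 kcal/mol too low. The path was followed from one initial conformer.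

The two changing bonds at C2 come next. GFN2-xTB gave the Wiberg bond orders and the charges. The two bonds carry a bond order of 0.38 for N4-C2 in the transition structure and a bond order of 0.49 for C2-Br1.

For the bromine side, the calculation places C2-Br1 at 1.95 Å at the reactant end and C2-Br1 at 2.59 Å at the saddle point. The guess of 2.60 Å for C2-Br1 came out 0.01 Å too long.

The nitrogen side has N4-C2 measuring 1.52 Å in the path's last minimum and N4-C2 at 2.00 Å at the transition state. The guess of 2.05 Å for N4-C2 proved 0.05 Å too long. The potential was built to copy ωB97M-V with def2-TZVPD.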